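`CCO[C:7](=[O:3])[N:6](C)[SiH3:5]`

Start with what you can read off the drawing. N6 carries a methyl group and a silyl group, and it is joined to C7. That same carbon holds the carbonyl oxygen O3 and an ethoxy group. Here is the reaction as drawn: `CCO[C:7](=[O:3])[N:6](C)[SiH3:5]>>CCO/[C:7]([O:3][SiH3:5])=[N:6]\C`. Which bonds must change? Si5-O3 forms and Si5-N6 breaks. N6-C7 rises to a double bond, and C7-O3 drops to a single bond. The step drawn here, read from left to right, is a 1,3-shift of a silyl group from nitrogen to oxygen.

Now, what would you predict from the structures alone? A forecaster tried just that. The forecaster pictured silicon bound to both nitrogen and oxygen in one concerted shift. It reasoned that silicon tolerates such expanded coordination. It expected the nitrogen lone pair to push electron density onto O3, and it expected the ethoxy group to add more. The forecaster judged O3 nucleophilic enough to attack silicon without strong activation.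

And where should the step end? Two effects should oppose each other. The forecaster reasoned that the silicon-oxygen bond formed is considerably stronger than the silicon-nitrogen bond broken. It expected the lost conjugation around the carbonyl to count against the product, and it judged the conjugation left in the product to be weaker. It thought the silyl group would twist the nitrogen's conjugation and so shrink that loss. It concluded that the two effects would nearly cancel, with the product downhill.

Time to open the calculation. Energies are given in electronic energy at ωB97M-V/def2-TZVP//B3LYP-D3(BJ)/def2-SVP in the gas phase, unless something else is named, and a barrier is counted from the minimum at the reactant end of the path. How high is the climb, then? The calculation arrives at a barrier in electronic energy above the minimum at the reactant end of the path at ωB97M-V/def2-TZVP//B3LYP-D3(BJ)/def2-SVP in the gas phase that comes to 17.1 kcal/mol. The blind forecast of 23.0 kcal/mol for the barrier in electronic energy above the minimum at the reactant end of the path at ωB97M-V/def2-TZVP//B3LYP-D3(BJ)/def2-SVP in the gas phase came out 5.9 kcal/mol too high.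

What happens to that number under other methods? Keeping the structures of the saddle point and of the minima on both sides as B3LYP-D3(BJ)/def2-SVP gave them, the barrier in electronic energy above the minimum at the reactant end of the path in the gas phase is 19.4 kcal/mol at B3LYP-D3(BJ)/def2-SVP, 17.4 kcal/mol at B3LYP/6-31G(d), 18.3 kcal/mol at M06-2X/6-31G(d) and 17.1 kcal/mol at ωB97M-V/def2-TZVP. Take the first comparison: set against B3LYP-D3(BJ)/def2-SVP, B3LYP/6-31G(d)//B3LYP-D3(BJ)/def2-SVP lowers the barrier, counted from the minimum at the reactant end of the path, by 2.0 kcal/mol, both in electronic energy in the gas phase. For the other one, set against B3LYP-D3(BJ)/def2-SVP, M06-2X/6-31G(d)//B3LYP-D3(BJ)/def2-SVP lowers the barrier, counted from the minimum at the reactant end of the path, by 1.1 kcal/mol, both in electronic energy in the gas phase.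

Finally, you can ask where the step leads. The step carries a reaction energy in electronic energy between the minima at the two ends of the path at ωB97M-V/def2-TZVP//B3LYP-D3(BJ)/def2-SVP in the gas phase that comes to 11.8 kcal/mol. The same step also shows a reaction energy in electronic energy between the minima at the two ends of the path at B3LYP-D3(BJ)/def2-SVP in the gas phase that comes to 13.2 kcal/mol. The blind forecast of -1.0 kcal/mol for the reaction energy in electronic energy between the minima at the two ends of the path at ωB97M-V/def2-TZVP//B3LYP-D3(BJ)/def2-SVP in the gas phase came out 12.8 kcal/mol too low.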